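The ring of atoms in which the bonds change belongs to the saddle point of this step: `[NH:2]=[CH2:9].C=[CH:6][C:8](=O)[NH2:1]>>O=[C:8]=[NH:1].C=[CH:6][CH2:9][NH2:2]`. The steps of one class all share one pattern of changing bonds between the same elements; in this step a carbon-carbon bond forms, a hydrogen-nitrogen bond forms, a carbon-carbon bond breaks, a hydrogen-nitrogen bond breaks, a carbon-nitrogen single bond becomes a double bond and a carbon-nitrogen double bond becomes a single bond; the members are steps that start from two molecules, taken from a public data set and computed anew. The class takes in which changing bonds share an atom and leaves out all else in a structure; in size the members go up to 10 non-hydrogen atoms. One molecule is methanimine, in which the methylene carbon C9 is doubly bonded to N2, and N2 bears one hydrogen. The other is acrylamide: C6 is the inner carbon of a vinyl group and bears one hydrogen and a terminal methylene group; it is joined to the carbonyl carbon C8, which carries the oxygen and the amide nitrogen N1; N1 bears two hydrogens, one of them H1. At the saddle point the ring of the reacting atoms holds six atoms: C6, C9, N2, H1, N1 and C8. C6-C9 forms between the vinyl carbon and the imine carbon, and C8-C6 breaks. N1-H1 breaks and H1-N2 forms, with the former H1 bound to N2. C8-N1 rises to a double bond and C9-N2 drops to a single bond. The products are isocyanic acid, in which C8 has double bonds to N1 and to the oxygen and N1 bears one hydrogen, and allylamine, in which the new C6-C9 bond links the vinyl group to a methylene carbon that carries N2, now an amino nitrogen with two hydrogens. B3LYP-D3(BJ)/def2-SVP, gas phase, for energies, geometries and harmonic frequencies alike; in this class two molecules meet at the saddle point, and both barriers count from the separated molecules. To the electronic barrier is added the change in zero-point energy, the energy that a molecule's vibrations keep even at absolute zero. A correction of +1.2 kcal/mol leads from this step's barrier of 42.9 kcal/mol in electronic energy to 44.1 kcal/mol with zero-point energy. 91 steps counted for the class: a median correction of -1.6 kcal/mol, four in five between -3.0 kcal/mol and -0.1 kcal/mol; this step's correction lies over that range. On a further step of the class take 1.6 kcal/mol off the electronic barrier and keep a margin of 1.5 kcal/mol: that held in at least four of five counted steps. Applied here the rule yields 41.3 kcal/mol, the calculation 44.1 kcal/mol; that leaves 2.8 kcal/mol, which is outside the margin. For steps much like this one the more reliable ωB97M-V/def2-TZVP puts the electronic barrier about 10 kcal/mol higher than B3LYP-D3(BJ)/def2-SVP does, which would make it about 53 kcal/mol for this step.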